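What sits on or next to the reacting atoms, as drawn? The step is drawn as `[CH2:3]1N(C(C(=CC1)Cl)=O)C(C#Cc1ccccc1)=O.C1(=O)c2ccccc2C(=O)[N:2]1[O:9]>>c1ccccc1C#CC(=O)N1[CH:3]CC=C(Cl)C1=O.c1cccc2C([N:2]([OH:9])C(c21)=O)=O`. C3 is a ring carbon of the substrate that carries H3 and stands next to the ring nitrogen. That nitrogen also bears the ring carbonyl and a second carbonyl, which carries the phenylethynyl group. On the other partner, O9 sits on N2 of the phthalimide oxyl, and N2 stands between two carbonyl groups.

What must change? C3-H3 breaks and H3-O9 forms. This is a hydrogen atom transfer to the phthalimide N-oxyl radical.

What can be said before any number is known? The forecaster had the structures, the bonds that change, the method and what was asked, but no number. The forecaster reasoned that the lone pair of this nitrogen would be shared between two acyl groups. The developing radical at C3 should then get much weaker help than in a simple amine or amide. The carbon-hydrogen bond should stay fairly strong, and the step should be mildly uphill. The forecaster argued that a strongly electrophilic oxyl would prefer a hydridic hydrogen. C3 should be a poor donor next to the imide nitrogen, and this mismatch should raise the barrier above that of an activated amine or ether position. The forecaster reasoned that no bimolecular entropy penalty would enter this barrier. A mildly uphill step should have a somewhat late transition state, with H3 closer to O9 than to C3.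

How long are the two bonds at the transition state? For scale, the optimised structures have C3-H3 of length 1.09 Å at the reactant end and an H3-O9 distance of 0.98 Å at the path's product end. The transition state itself has H3-O9 measuring 1.21 Å and C3-H3 at 1.33 Å at the saddle point. The forecast of 1.19 Å for H3-O9 is 0.02 Å shorter than the calculated value. For the breaking bond, the guess of 1.31 Å for C3-H3 is 0.02 Å shorter than the calculated value.

What of N2-O9, the bond that holds O9 to the imide? The computation finds an N2-O9 separation of 1.25 Å in the path's first minimum, an N2-O9 distance of 1.32 Å in the transition state and an N2-O9 distance of 1.36 Å at the path's end.

How high is the barrier? That question needs an energy, and an energy needs its terms. The measure is gas-phase free energy (298 K and 1 atm, low modes treated after Grimme), from the partners' complex. Both energies and geometries were obtained with a neural network potential named OrbMol v2. The potential was trained to match ωB97M-V with def2-TZVPD. A small network taught on like steps at the potential's target DFT level adjusted the electronic energies and left the geometries unchanged. The climb comes out as a 23.5 kcal/mol barrier. The blind guess of 17.0 kcal/mol for the barrier lies 6.5 kcal/mol under the calculated value. Only one starting conformer and arrangement of the partners was followed.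

Where does the step end? The computed answer is an energy change of 8.0 kcal/mol between the path's two minima, with the products still together as one complex. Not drawn is a hydrogen bond at the end, from the former H3 to a carbonyl oxygen (three bonds from C3). Thermal terms stem from the potential without the correction.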